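Look at the drawing first: `c1([NH:6][C:8](=O)[CH2:3][N:2]([C:5]([CH2:1]N2CCCC2)=[O:4])[C:7]([c:9]2ccc(-c3cc(C#N)ccc3)cc2)(C)C)cc(cc(c1)Cl)Cl`. You asked how this amide turns and what the turn costs. Start at the nitrile on the far benzene ring, cross to the next benzene ring, and reach C9, bonded to C7, which carries a pair of methyl groups. C7 sits on N2. N2 also holds the methylene C3, which leads through the carbonyl carbon C8 to the nitrogen bearing H6 and the dichlorophenyl ring. The remaining bond from N2 goes to C5, which carries O4 and the methylene C1 with its pyrrolidine ring. That bond, C5-N2, is the moving part. The motion is a turn around the bond from carbon to nitrogen of a tertiary amide. C3 and C7 trade places: C3 is on the side of O4 in the starting form, C7 in the final form. OrbMol v2 (a neural network potential) supplied both energies and geometries.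

The forecaster saw a partial double bond whose nitrogen bore the small C3 and the bulky C7. It judged the starting rotamer crowded, with C7 pressed against C1 and its pyrrolidine, and it noted that the end placed the bulky group on the oxygen side. It reasoned that H6, acidified by the dichlorophenyl ring, reached O4 at the start and could turn to the pyrrolidine nitrogen at the end, which left the hydrogen-bond effects largely cancelled and the end moderately lower. It placed the barrier below that of an ordinary tertiary amide, as twisting relieved the strain and, it mistakenly supposed, the bulky group favoured pyramidalisation at N2 (such bulk in fact tends to flatten a nitrogen), though some hydrogen bonding might be lost on the way up. At the saddle it saw conjugation lost, with C5-N2 stretched to a near single bond and crowding around N2 adding a little further.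

Gas-phase electronic energy is meant, counted from the first minimum, where nothing else is named. The step climbs over a barrier of 12.9 kcal/mol in electronic energy. The path was traced from a single starting conformer. On the barrier in electronic energy the forecaster gave 14.0 kcal/mol, which is 1.1 kcal/mol too high. Just one of the two paths over the top was calculated. The thermal treatment returns 12.4 kcal/mol as the free energy of activation at 298 K (Grimme's treatment of low modes). The calculation also finds a return barrier of 9.3 kcal/mol in electronic energy. The step ends 3.6 kcal/mol above its start in electronic energy. For the end minus the start in electronic energy the forecast stood at -2.0 kcal/mol, 5.6 kcal/mol too low. The free energy of the step at 298 K comes to 2.7 kcal/mol. At the top of the barrier C5-N2 comes to 1.44 Å; it is 1.37 Å in the starting form and 1.38 Å in the final form. The guess for the axis at the saddle point, 1.45 Å, proved 0.01 Å too long. In the starting form the sum of the three bond angles at N2 is 358°, at the top of the barrier about 350°, in the final form 360°. C5-O4 passes from 1.23 Å through 1.21 Å at the top of the barrier to 1.21 Å. At the top of the barrier C5-C1 reads 1.51 Å; it is 1.52 Å in the starting form and 1.53 Å in the final form. The dihedral angle O4-C5-N2-C7 moves from about 165° in the starting form to 75° at the top of the barrier and to about 5° in the final form. The dihedral angle O4-C5-N2-C3 is about 0° in the starting form, -70° at the top of the barrier and about 180° in the final form. At the top of the barrier both groups on N2 lean toward O4, one on each face of the carbonyl plane. At the top of the barrier the contact H6···O4 is 1.9 Å; it is 1.9 Å in the starting form and 3.3 Å in the final form. The group joined through C7-C9 turns as well. A turn about C3-C8 comes with the motion. The potential was built to copy ωB97M-V with def2-TZVPD.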